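`c1csc(/[CH:5]=[CH:7]/[CH:4]=[CH2:1])c1.C[C:9]#[C:2]C#N>>C[C:9]1=[C:2](C#N)[C@H:5](c2cccs2)[CH:7]=[CH:4][CH2:1]1`

`CC(=O)O/[CH:5]=[CH:7]/[CH:4]=[CH2:1].C[C:9]#[C:2]C#N>>CC(=O)O[C@H:5]1[CH:7]=[CH:4][CH2:1][C:9](C)=[C:2]1C#N`

The two reactions shown share their class: either one, taken from left to right as drawn, is a Diels-Alder reaction with an alkyne as the dienophile.

The single change between the two structures is the group on C5: a 2-thienyl group, bonded through a ring carbon, in the 2-thienyl member, and an acetoxy group, bonded through its single-bonded oxygen, in the acetoxy member. On the left-hand side of each reaction stand two molecules. One is an open chain of four carbons, C1, C4, C7 and C5, with a methylene end at C1, double bonds C1-C4 and C7-C5, and a single bond C4-C7. The other is an alkyne with a triple bond C9-C2, a methyl group on C9 and a cyano group on C2. On the right-hand side of each stands one molecule, with a ring of six atoms: C1, C4, C7, C5, C2 and C9. Two bonds form, C1-C9 and C5-C2. None of the left-hand bonds is gone: C1-C4 and C7-C5 each drop to a single bond, C4-C7 rises to a double bond, and C9-C2 is a double bond on the right. The changed group sits directly on C5 on both sides, an atom whose bonds change: at the end of the open chain on the left, and on a ring carbon bonded to C7 and C2 on the right.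

Right-hand side less left-hand side, taken between the separate, relaxed molecules of the two sides: that is either member's reaction energy; two reaction energies within 1.0 kcal/mol of each other are too close to call; otherwise the more negative one is named as the lower; the structures of reactants and products were optimised once, at B3LYP-D3(BJ)/def2-SVP, and their harmonic frequencies come from that level too; the four reaction energies are computed at B3LYP-D3(BJ)/def2-SVP for the gas phase; the conditions behind a free energy are an ideal gas at 1 atm for each molecule, and 298.15 K; where two molecules become one, the free motion of two is traded for vibration in one, and the entropy so lost puts the reaction energy in free energy above the electronic one. The reaction energies in electronic energy are -55.9 kcal/mol (the 2-thienyl member) and -60.7 kcal/mol (the acetoxy member): the acetoxy member is lower in reaction energy by 4.8 kcal/mol. For the reaction energy in free energy the calculation returns -38.9 kcal/mol for the 2-thienyl member and -43.1 kcal/mol for the acetoxy member; the two differ by 4.2 kcal/mol, with the acetoxy member the lower. The acetoxy member's reaction energy less the 2-thienyl member's equals the energy of an exchange on paper, in which the acetoxy member's reaction runs forwards and the 2-thienyl member's backwards. From electronic energy to free energy, +17.0 kcal/mol is the shift of the 2-thienyl member's reaction energy and +17.6 kcal/mol that of the acetoxy member's; that takes the difference from -4.8 kcal/mol to -4.2 kcal/mol: a change of 0.6 kcal/mol. The count for this class covers 112 pairs built from 157 reactions: by size, reaction energies shift by 16.8 kcal/mol in the median and differences change by 0.4 kcal/mol; eight in ten differences change by no more than 0.7 kcal/mol; 92 pairs can be ranked in electronic energy, and in free energy the ranking is unchanged in 90, reversed in none and lost, as too close, in 2; this pair was itself counted for the class. Given a further pair from this class, no correction is applied: the difference in electronic energy is taken over in free energy, and eight times out of ten that misses by 0.7 kcal/mol or less; the ranking is kept in 90 of 92 ranked pairs; a difference changes by 0.4 kcal/mol in the median, a reaction energy on its own shifts by 16.8 kcal/mol: at least twice as much; the counts compare one setting with the other and give no verdict on the harmonic treatment. Carried over unchanged, this pair's difference would be off by 0.6 kcal/mol, within the 0.7 kcal/mol allowed; the acetoxy member stays the lower member, in electronic energy and in free energy.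

How often such an estimate holds was counted on some computed cases of the class; for further cases it may hold less often.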